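`[Rh+2:6]<-1<-2<-3<-4(<-[n:2]5c(-c6cccc[cH:3]6)ccc(c5C)C(Nc5ccc6c(c5)nccc6)=O)(<-[c]5(C)[c]1(C)[c]4(C)[c-]2([c]53C)C)[O:1]C(=[O:5])C(C)(C)C`

The pyridine nitrogen N2 and the carboxylate oxygen O1 sit next to the metal Rh6, as the step sets out: `[Rh+2:6]<-1<-2<-3<-4(<-[n:2]5c(-c6cccc[cH:3]6)ccc(c5C)C(Nc5ccc6c(c5)nccc6)=O)(<-[c]5(C)[c]1(C)[c]4(C)[c-]2([c]53C)C)[O:1]C(=[O:5])C(C)(C)C>>[Rh+2:6]<-1<-2<-3<-4<-5(<-[c]6(C)[c]4([c]1(C)[c-]2([c]36C)C)C)([c:3]1ccccc1-c1ccc(C(Nc2cc3c(cccn3)cc2)=O)c([n:2]51)C)<-[O:1]=C(C(C)(C)C)[OH:5]`. The change drawn is a metalation of an aromatic carbon by rhodium, with the proton passed to a bound carboxylate. The ligands on Rh6 at the start include pentamethylcyclopentadienyl and pivalate. The pyridine carries a methyl group on one carbon beside N2 and a phenyl ring on the other, and an amide on the next carbon along from the methyl group leads to a quinoline. C3 is the phenyl carbon next to the one that joins the pyridine, H3 sits on C3, and O5 is the second oxygen of the carboxylate. Geometries and energies stem from a neural network potential, OrbMol v2. By the drawing, Rh6-C3 and H3-O5 form, and C3-H3 breaks. The drawing leaves it out, but at the start C3 is in contact with Rh6. The start is the form with one carboxylate arm free, and the cost of reaching it from the chelate is not counted. The system carries a single positive charge overall, and no counterion was included.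

The forecaster had the drawing, the kind of step and a note on the starting form, and no number. With the free carbonyl oxygen O5 near H3 and the arene already at the metal, it judged that much of the cost of approach had been paid, and it pictured an easy concerted proton transfer in which metal and base acted together. The cationic, electron-poor metal was taken to acidify the C3-H3 bond, and the electron-rich pivalate to serve as a good internal base. The methyl beside N2 then seemed a penalty, pushing against the crowded ring and the pivalate and resisting the near-planar metallacycle, which added a little to the barrier it had in mind for such a pre-organised minimum. For the end, it weighed a strong metal-aryl bond and a new chelate against the exchange of an anionic oxygen donor for a weakly held neutral acid, and it found these terms almost cancelling. With the methyl strain persisting and the contact from O5-H3 to the aryl carbon lost, it leaned toward a step slightly uphill. At the transition state it placed the metal-carbon bond almost formed, the metal running ahead of the proton, with C3-H3 well stretched and the proton about midway yet still nearer carbon.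

The calculation follows the atoms along one path, from the first minimum through the transition state to the second minimum. In the first minimum C3-H3 is 1.09 Å, at the transition state 1.32 Å, and H3-O5 goes from 1.33 Å at the transition state to 0.98 Å in the second minimum. Rh6-C3 goes from 2.59 Å through 2.22 Å at the saddle point to 2.03 Å. Rh6-O1 comes to 2.09 Å in the transition structure, against 2.05 Å in the first minimum and 2.17 Å in the second minimum. The angle C3-H3-O5 is 165° at the saddle point, and the angle O1-Rh6-C3 measures 100° at the saddle. The angle N2-Rh6-C3 moves from 77° in the transition state to 79° in the second minimum. The forecast of the geometry can now be set beside these values. The guess for Rh6-C3 at the transition state, 2.17 Å, lay 0.05 Å too short, and for C3-H3 at the saddle point the guess stood at 1.36 Å, 0.04 Å too long. The energies come last. OrbMol v2 imitates ωB97M-V/def2-TZVPD, and a small network taught at that level on like steps corrected the electronic energies. The electronic energies hold no zero-point energy, and a hydrogen moves in this step. Barriers start from the starting form, as gas-phase electronic energy. The computation finds a 5.7 kcal/mol barrier. The barrier belongs to one initial conformer. The guess of 14.0 kcal/mol for the barrier turned out 8.3 kcal/mol too high. The end lies 10.6 kcal/mol below the start, which leaves 16.3 kcal/mol for the reverse step. For end minus start the guess came to 3.0 kcal/mol, 13.6 kcal/mol too high. The remaining steps of the cycle were left out.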